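`O=[C:7]1[O:6][C@H:5]2[CH:11]=[CH:10][C@:1]1(C(F)(F)F)[CH:9]=[C:8]2C(F)F>>O=[C:7]=[O:6].FC(F)[c:8]1[cH:5][cH:11][cH:10][c:1](C(F)(F)F)[cH:9]1`

`O=[C:7]1[O:6][C@@H:5]2[CH:11]=[CH:10][C@@:1]1(F)[CH:9]=[C:8]2C(F)F>>O=[C:7]=[O:6].FC(F)[c:8]1[cH:5][cH:11][cH:10][c:1](F)[cH:9]1`

Read from left to right, both reactions drawn here are of one class: each is a retro-Diels-Alder loss of carbon dioxide from the bicyclic adduct of a 2-pyrone and an alkyne.

The one change between the two drawings is the group on C1: the trifluoromethyl member carries a trifluoromethyl group there, and the fluoro member carries a fluorine atom. The atoms of the rest of the molecule are connected in the same way in both. Each starting material is a bicycle with two bridgehead carbons, C1 and C5, joined by three bridges of two atoms each. C7 and O6 make up the cyclic ester bridge, with a carbonyl oxygen on C7. C10 and C11 make up one alkene bridge, and C9 and C8 the other.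

In both members, two bonds break, C1-C7 and C5-O6, and no new bond forms between atoms that started apart. The ester bridge leaves as carbon dioxide, and O6-C7 rises to a double bond. The six carbons left behind make a benzene ring: C1-C10, C1-C9, C11-C5 and C5-C8 gain double-bond character, and the alkene bonds C10-C11 and C9-C8 become ring bonds of the benzene.

The varied group sits directly on C1, a bridgehead and one end of the breaking bond C1-C7. A difluoromethyl group, present in both members, stands on C8, next to C5 at the other bridgehead. Besides carbon dioxide, the trifluoromethyl member gives a benzene ring with a trifluoromethyl group on C1 and the difluoromethyl group on C8, with C9 between them. The fluoro member gives the same ring with fluorine on C1.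

Which barrier is the lower is said only for gaps over 1.0 kcal/mol; the two barriers have the same kind of zero: the reactant at its lowest located minimum; the energies at both levels rest on the geometries optimised at B3LYP-D3(BJ)/def2-SVP; every barrier below is an electronic energy in the gas phase. The trifluoromethyl member comes to a barrier of 15.1 kcal/mol at B3LYP-D3(BJ)/def2-SVP, the fluoro member to one of 13.8 kcal/mol, a gap of 1.3 kcal/mol with the fluoro member as the lower. The trifluoromethyl member's barrier stands at 13.8 kcal/mol and the fluoro member's at 12.7 kcal/mol at B3LYP-D3(BJ)/def2-TZVP; the fluoro member's is the lower by 1.1 kcal/mol. The trifluoromethyl member's barrier moves by -1.3 kcal/mol from B3LYP-D3(BJ)/def2-SVP to B3LYP-D3(BJ)/def2-TZVP, the fluoro member's by -1.1 kcal/mol; the gap between the two, counted as the fluoro member's barrier less the trifluoromethyl member's, changes from -1.3 kcal/mol to -1.1 kcal/mol, by 0.2 kcal/mol. With 329 pairs of 247 reactions of this class counted, a barrier's move has a median size of 1.6 kcal/mol, a gap's move one of 0.2 kcal/mol, and eight of ten gaps move by no more than 0.3 kcal/mol; taken over the 129 pairs whose gap is called at B3LYP-D3(BJ)/def2-SVP: the same order at B3LYP-D3(BJ)/def2-TZVP in 111, the other order in none, too close to call in 18; the class's count takes in this pair too. If a further pair of this class is in question, take the gap at B3LYP-D3(BJ)/def2-SVP as the estimate of the gap at B3LYP-D3(BJ)/def2-TZVP, usually to within 0.3 kcal/mol; the barriers themselves move at least twice as far: 1.6 kcal/mol in the median against 0.2 kcal/mol; none of these numbers says how accurate either level is. Worked on this pair: a move of 0.2 kcal/mol, within the allowance of 0.3 kcal/mol; the order of the two holds, with the fluoro member the lower at B3LYP-D3(BJ)/def2-SVP as at B3LYP-D3(BJ)/def2-TZVP.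

How often such an estimate holds was counted on some computed cases of the class; for further cases it may hold less often.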